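As drawn, `COc1ccc([C:9]2=[CH:5][C@H:6](C)[S:4](=O)(=O)[CH2:3]2)cc1>>COc1ccc([C:9](/[CH:5]=[CH:6]/C)=[CH2:3])cc1.O=[S:4]=O` places a para-methoxyphenyl group on C9, a methyl group and one hydrogen on C6, two hydrogens on C3, one hydrogen on C5, and two doubly bonded oxygen atoms on S4. The step drawn here, read from left to right, is a cheletropic loss of sulfur dioxide from a 3-sulfolene to a diene. The reactant `COc1ccc([C:9]2=[CH:5][C@H:6](C)[S:4](=O)(=O)[CH2:3]2)cc1` is a five-membered ring of four carbons and one sulfur, with one carbon-carbon double bond in the ring. Within that ring, C9 is double-bonded to C5, and S4 stands between C6 and C3. C6 is drawn as a stereocentre, with its configuration specified. The product side holds two separate molecules. One is the open-chain diene `[CH2:3]=[C:9](/[CH:5]=[CH:6]/C)c1ccc(OC)cc1`, built on the carbon chain C3, C9, C5, C6, with C3 as a methylene end and the methyl group at the far end on C6. The other is sulfur dioxide `O=[S:4]=O`, made up of S4 and its two oxygen atoms. Two bonds break: C6-S4 is lost and C3-S4 is lost, which leaves S4 with no bond to carbon. C5-C9 drops to a single bond. C6-C5 rises to a double bond, and C9-C3 rises to a double bond. The new double bond C6-C5 is drawn trans, with the methyl group and C9 on opposite sides of it. The stereocentre at C6 is gone on the product side. Both levels are run on one set of geometries, from B3LYP-D3(BJ)/def2-SVP; by reaction energy is meant the difference between the separate, relaxed molecules of the two sides; electronic energies in the gas phase are used throughout. For this step the calculation gives a reaction energy of 18.6 kcal/mol at M06-2X/def2-TZVP and of 18.9 kcal/mol at ωB97M-V/def2-TZVP; the shift is +0.3 kcal/mol. Among the 493 steps counted for this class, the median shift is +0.8 kcal/mol and eight of ten fall between +0.4 kcal/mol and +1.5 kcal/mol; among those counted, this step lies under that span. On a further step of the class, the estimate of the reaction energy at ωB97M-V/def2-TZVP is the value at M06-2X/def2-TZVP plus 0.8 kcal/mol, allowing 0.7 kcal/mol, as far as that span reaches from the median; the margin is on the shift between the two levels alone, not on how accurate either level is. This step by the rule: 18.6 kcal/mol plus 0.8 kcal/mol comes to 19.4 kcal/mol; the value computed at ωB97M-V/def2-TZVP is 18.9 kcal/mol; the difference, 0.5 kcal/mol, is inside the margin; a step beyond the span's end nearer the median can still lie inside the margin, which is the span's longer side.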